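`[cH:9]1[cH:6][n:2][n:3][cH:5][n:4]1.CC(C)(C)C(=O)[CH:7]=[CH2:1]`

Do C6-C1 and C5-C7 have to be made, and what has to be broken? Start from the reaction as drawn: `[cH:9]1[cH:6][n:2][n:3][cH:5][n:4]1.CC(C)(C)C(=O)[CH:7]=[CH2:1]>>CC(C)(C)C(=O)[C@@H:7]1[C@H:5]2[N:3]=[N:2][C@H:6]([CH:9]=[N:4]2)[CH2:1]1`.

As drawn, from left to right, this step is a Diels-Alder reaction of an azine with an alkene or allene.

What do you have on the left? There are two separate molecules. One is a triazine, a six-membered ring of three carbons, C5, C6 and C9, and three nitrogens, N2, N3 and N4. The other is tert-butyl vinyl ketone, whose carbon-carbon double bond is C1-C7.

What do you have on the right? You have one bicyclic molecule, with C5 and C6 as its bridgeheads and three two-atom bridges between them: N2-N3, C9-N4 and C1-C7.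

Which bonds are new? C6-C1 forms, and C5-C7 forms. Which bonds are gone? On the drawing, no pair of bonded atoms comes apart. C1-C7 drops to a single bond. In the former ring, C6-N2, N3-C5, C9-C6 and C5-N4 each drop to a single bond, while N2-N3 and C9-N4 each rise to a double bond.

And what sits at the reacting atoms? C5 and C6 carry one hydrogen each. C1 is a methylene end. C7 carries one hydrogen and the ketone's carbonyl carbon, and that carbon bears the tert-butyl group.

The class is one in which two molecules become one; a single level serves throughout, B3LYP-D3(BJ)/def2-SVP in the gas phase, for geometries and harmonic frequencies too; both reaction energies are differences between the separate, relaxed molecules of the two sides, product side less reactant side; free energies are for ideal gases at 298.15 K, each species at 1 atm. The correction of this step is +18.7 kcal/mol: its reaction energy is -15.2 kcal/mol in electronic energy and 3.5 kcal/mol in free energy. Two molecules end as one, so free motion has turned into vibration: the entropy term alone comes to +15.6 kcal/mol; the rest of the correction, +3.1 kcal/mol, is zero-point energy and thermal enthalpy. Across all classes, over 22,021 computed steps in which two molecules become one (none larger than 28 non-hydrogen atoms), +18.1 kcal/mol is the median correction, and from +16.1 kcal/mol to +19.7 kcal/mol lie four in five; where no class is known, add 18.1 kcal/mol to the electronic reaction energy and keep a margin of 2.0 kcal/mol. That count is mostly of cycloadditions, though, and a whole class of any kind can lie outside its margin, often at about 15 kcal/mol. The 586 steps counted for this class have their median correction at +18.7 kcal/mol, and four in five of the corrections lie between +17.4 kcal/mol and +20.2 kcal/mol; the step told here stands inside that range. To estimate the reaction energy in free energy of a further step of this class, add 18.7 kcal/mol to its electronic reaction energy and allow 1.5 kcal/mol (how far that range reaches from its median); the margins told here describe the correction's spread, not the reaction energy's accuracy. Worked on this step, the rule by the count of molecules gives 2.9 kcal/mol; computed: 3.5 kcal/mol; 0.6 kcal/mol apart, inside the count's margin of 2.0 kcal/mol. The class's rule on this step: -15.2 kcal/mol plus 18.7 kcal/mol gives 3.5 kcal/mol, which is the computed value to the tenth; of the two the class's rule lands nearer.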